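The bonds to be made and broken are named by the atom labels of the reaction as drawn: `C[C:2]1=[C:8](c2cccc(Cl)c2)[CH2:3][C:9](=O)[O:4][CH2:7]1>>C[C:2]([C:8](c1cccc(Cl)c1)=[CH2:3])=[CH2:7].O=[C:9]=[O:4]`. As drawn, from left to right, this step is a retro-hetero-Diels-Alder loss of carbon dioxide from a 3,6-dihydro-2-pyranone to a diene.

The reactant holds one lactone ring of six atoms, and its ring atoms run C2, C8, C3, C9, O4, C7 and back to C2. Each of the six is a reacting atom. C2 and C8 are joined by the one carbon-carbon double bond of the ring. C2 bears a methyl group, and C8 bears a meta-chlorophenyl group; neither group has a bond on the list of changes. C3 and C7 are methylene carbons, each with two hydrogens, and both keep these hydrogens in the product. C3 stands between C8 and the carbonyl carbon C9, while C7 stands between C2 and the ring oxygen O4. C9 carries an unlabelled oxygen by a double bond and is joined to O4 by a single bond.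

Two bonds break, C3-C9 and C7-O4, and no two atoms that were apart in the reactant become bonded. The other changes lie along bonds already present. C3-C8 rises to a double bond, C2-C7 rises to a double bond, and O4-C9 rises to a double bond, while C8-C2 drops to a single bond.

The ring is gone in the products. C9 now bears two double bonds to oxygen, as carbon dioxide. The four carbons C3, C8, C2 and C7 form an open diene with methylene ends at C3 and C7, joined through the single bond C8-C2.

B3LYP-D3(BJ)/def2-SVP, gas phase, for energies, geometries and harmonic frequencies alike; in this class one molecule passes through the saddle point, and both barriers count from the reactant at its lowest located minimum. Zero-point energy is what a molecule's vibrations keep at absolute zero; a barrier takes in its change from starting point to saddle point. The barrier goes from 38.3 kcal/mol in electronic energy to 36.1 kcal/mol with zero-point energy: by -2.2 kcal/mol. 491 reactions of the class are counted: their median correction is -2.5 kcal/mol, and four of five run from -2.8 kcal/mol to -2.1 kcal/mol. A margin of 0.4 kcal/mol around the electronic barrier less 2.5 kcal/mol took in at least four in five of these reactions: keep it for a further reaction. 38.3 kcal/mol less 2.5 kcal/mol leaves 35.8 kcal/mol; computed: 36.1 kcal/mol; the gap, 0.3 kcal/mol, lies inside the margin.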